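Look at the drawing first: `c1ccc([C:8]#[N+:4][S-:1])cc1.C[C:7]1=[CH:6]C1>>C[C@:7]12C[C@H:6]1[S:1][N:4]=[C:8]2c1ccccc1`. On the left stands a nitrile sulfide, a chain of C8, N4 and S1, with a phenyl group on C8. Beside it is the cyclopropene `C[C:7]1=[CH:6]C1`, with a methyl group on C7 and a hydrogen on C6. C8-C7 forms at one end and S1-C6 forms at the other, so a new ring closes onto the three-membered ring, C8-N4 drops from a triple to a double bond, and C7-C6 drops to a single bond. The second reaction starts from `CC(C)(C)[C:8]#[N+:4][S-:1]`, with a tert-butyl group on C8 where the phenyl group was, and keeps the same cyclopropene. The one change sits directly on an atom that gains a bond, and that bond runs to the carbon that already holds the methyl group.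

From the structures the forecaster reasoned that the phenyl group would conjugate with the chain and make the dipole a better acceptor toward the cyclopropene. It thought the tert-butyl group would offer only weak inductive donation. The forecaster argued that the tert-butyl group would also press against the methyl on C7 as the new bond tightens. The flat phenyl ring was thought to be able to turn away from that methyl. The forecaster concluded that both effects would give the phenyl member the lower barrier. The forecaster judged that conjugation lost during bond formation would offset part of the gain, and it expected the penalty beside the methyl to be real but mild.

Now to the calculation. Energies are given in electronic energy at ωB97M-V/def2-TZVP//B3LYP-D3(BJ)/def2-SVP in the gas phase and a barrier is counted from the separated molecules, unless something else is named. On the order of the two members, the blind forecast that the phenyl member would have the lower barrier holds: the barrier in electronic energy above the separated molecules at ωB97M-V/def2-TZVP//B3LYP-D3(BJ)/def2-SVP in the gas phase for the phenyl member, 6.9 kcal/mol, is lower than that for the tert-butyl member, 8.4 kcal/mol. For the size of the difference, the barrier in electronic energy above the separated molecules at ωB97M-V/def2-TZVP//B3LYP-D3(BJ)/def2-SVP in the gas phase of the phenyl member lies 1.5 kcal/mol below that of the tert-butyl member. The blind forecast of 1.5 kcal/mol for the gap by which the phenyl member would lie below the other, both barriers taken in electronic energy above the separated molecules at ωB97M-V/def2-TZVP//B3LYP-D3(BJ)/def2-SVP in the gas phase, came out exactly right, which counts as a hit.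

Next come the transition states, where bond orders are Wiberg bond orders in the IAO basis, at B3LYP-D3(BJ)/def2-SVP. The bond to ask about is C8-C7, on the carbon that holds the changed group, and its partner is S1-C6 at the sulfur end of the chain. At the transition state of the phenyl member, S1-C6 and C8-C7 are about equally far along, and at the transition state of the tert-butyl member, S1-C6 and C8-C7 are about equally far along. The transition state is early in both members. Set side by side, the two members are about the same in the mean share of their change in bond order that the two forming bonds have made, the share of its change in bond order that C8-C7 has made, the share of its change in bond order that S1-C6 has made and the synchronicity, all at the transition state.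

Where the step ends, with the new ring closed, the reaction energy in electronic energy between the separate, relaxed molecules of the two sides at ωB97M-V/def2-TZVP//B3LYP-D3(BJ)/def2-SVP in the gas phase for the tert-butyl member, -73.2 kcal/mol, is higher than that for the phenyl member, -75.8 kcal/mol. One last check on the barriers: the barrier in electronic energy above the separated molecules at B3LYP-D3(BJ)/def2-SVP in the gas phase for the tert-butyl member, 3.7 kcal/mol, and that for the phenyl member, 3.2 kcal/mol, are about the same.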